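Question: how high is the barrier for the addition of `C=[O+][O-]` to `COC(=O)OC`, and what does that number depend on?

Begin with the drawn structures. In `[O+:2]([O-:4])=[CH2:8]` the methylene carbon C8 is doubly bonded to the positively charged O2, which carries the negatively charged terminal O4. In `CO[C:1](OC)=[O:6]` the carbonyl carbon C1 is doubly bonded to O6 and bears two methoxy groups. In the product `CO[C:1]1(OC)[O:4][O:2][CH2:8][O:6]1` the bonds C8-O6 and O4-C1 are new bonds. The bond O6-C1 drops to a single bond, and so does C8-O2. The product ring has five members, three of them oxygen atoms, and C1 now carries four oxygen substituents.

The forecaster reasoned that a dipole of this kind would be very reactive. It reasoned that the lone pairs of the two methoxy groups would feed into the carbonyl group and make C1 a poorer electrophile. The forecaster concluded that pyramidalizing C1 and localizing charge on O6 would cost something, so that a barrier clearly above zero should remain. For the reaction energy the forecaster argued that trading two pi bonds for two sigma bonds should release energy, and that the lost delocalization of the carbonate would take back a part of it.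

Now the convention: barriers are counted from the separated molecules; unless something else is named they are given in electronic energy, in the gas phase, at ωB97M-V/def2-TZVP//B3LYP-D3(BJ)/def2-SVP. For the saddle point the calculation finds a -5.1 kcal/mol barrier in electronic energy above the separated molecules at ωB97M-V/def2-TZVP//B3LYP-D3(BJ)/def2-SVP in the gas phase. On the height of this step, the blind forecast of 12.0 kcal/mol for the barrier in electronic energy above the separated molecules at ωB97M-V/def2-TZVP//B3LYP-D3(BJ)/def2-SVP in the gas phase came out 17.1 kcal/mol too high. The ring closure itself comes with a reaction energy of -39.1 kcal/mol in electronic energy between the separate, relaxed molecules of the two sides at ωB97M-V/def2-TZVP//B3LYP-D3(BJ)/def2-SVP in the gas phase. The blind forecast of -30.0 kcal/mol for the reaction energy in electronic energy between the separate, relaxed molecules of the two sides at ωB97M-V/def2-TZVP//B3LYP-D3(BJ)/def2-SVP in the gas phase came out 9.1 kcal/mol too high.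

Next, the kind of energy, one step at a time. With vibrations in their ground state included, the same saddle point has a -3.0 kcal/mol barrier in electronic energy with zero-point energy above the separated molecules at ωB97M-V/def2-TZVP//B3LYP-D3(BJ)/def2-SVP in the gas phase. The thermal terms lead to a -4.0 kcal/mol barrier in enthalpy above the separated molecules at ωB97M-V/def2-TZVP//B3LYP-D3(BJ)/def2-SVP in the gas phase. For the free energy, going from electronic energy to free energy (harmonic, 1 atm) at B3LYP-D3(BJ)/def2-SVP in the gas phase raises the barrier, counted from the separated molecules, by 14.4 kcal/mol, and the result is a 9.3 kcal/mol barrier in free energy (harmonic, 1 atm) above the separated molecules at ωB97M-V/def2-TZVP//B3LYP-D3(BJ)/def2-SVP in the gas phase. Treating the low modes after Grimme yields a 9.4 kcal/mol barrier in free energy (low modes after Grimme, 1 atm) above the separated molecules at ωB97M-V/def2-TZVP//B3LYP-D3(BJ)/def2-SVP in the gas phase. The standard state of a free energy for dissolved species is a fixed reference concentration of one mole per litre for each species, in place of a reference pressure of the gas.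

Then the level of theory, on unchanged geometries: the barrier in electronic energy above the separated molecules in the gas phase, always with the saddle point and the minima on both sides as optimised at B3LYP-D3(BJ)/def2-SVP, comes to -6.4 kcal/mol at B3LYP-D3(BJ)/def2-SVP, -6.8 kcal/mol at PBE0-D3(BJ)/def2-SVP, -0.2 kcal/mol at ωB97X-D/def2-TZVP and -5.1 kcal/mol at ωB97M-V/def2-TZVP. Against the geometry's own level, in electronic energy in the gas phase, the change from B3LYP-D3(BJ)/def2-SVP to PBE0-D3(BJ)/def2-SVP//B3LYP-D3(BJ)/def2-SVP moves the barrier, counted from the separated molecules, by 0.4 kcal/mol, which counts as about the same. Likewise, in electronic energy in the gas phase, the change from B3LYP-D3(BJ)/def2-SVP to ωB97X-D/def2-TZVP//B3LYP-D3(BJ)/def2-SVP raises the barrier, counted from the separated molecules, by 6.2 kcal/mol.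

The answer to quote for this saddle point is a 7.5 kcal/mol barrier in free energy (low modes after Grimme, 1 M) above the separated molecules at ωB97M-V/def2-TZVP//B3LYP-D3(BJ)/def2-SVP in the gas phase.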